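The molecule `[CH2:1]=[N+:4]=[N-:7]` is a chain of three atoms: C1 is a methylene end with two hydrogens, N4 in the middle bears the formal positive charge, and N7 at the other end bears the formal negative charge. The alkyne `CCC[C:6]#[C:9]C` has its triple bond between C6 and C9, with a propyl chain on C6 and a methyl group on C9. The step as drawn is `[CH2:1]=[N+:4]=[N-:7].CCC[C:6]#[C:9]C>>CCC[C:6]1=[C:9](C)[N:7]=[N:4][CH2:1]1`. As drawn, from left to right, this step is a 1,3-dipolar cycloaddition of a diazo compound to an alkyne. Two bonds form, C1-C6 and N7-C9, and a ring of five atoms closes. C1-N4 drops to a single bond, and C6-C9 is drawn triple on the left and double on the right.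

How high does the saddle point between these two ends lie? And when a barrier is quoted for it, which of the possible numbers is meant, and how far apart do they stand?

To put a number on the height, a convention has to be named: the level is ωB97M-V/def2-TZVP//B3LYP-D3(BJ)/def2-SVP in the gas phase, the energies are given in electronic energy and a barrier is counted from the separated molecules, unless something else is named. In that convention the calculation finds a barrier of 19.5 kcal/mol above the separated molecules, in electronic energy at ωB97M-V/def2-TZVP//B3LYP-D3(BJ)/def2-SVP in the gas phase. This bare electronic energy is the starting point for the other kinds of energy.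

With zero-point energy included, the same saddle point carries a barrier of 21.0 kcal/mol above the separated molecules, in electronic energy with zero-point energy at ωB97M-V/def2-TZVP//B3LYP-D3(BJ)/def2-SVP in the gas phase. As a shift, the barrier, counted from the separated molecules, rises by 1.5 kcal/mol when electronic energy with zero-point energy takes the place of electronic energy at B3LYP-D3(BJ)/def2-SVP in the gas phase.

The enthalpy of activation is the heat content of the saddle point minus that of the separated molecules, with zero-point and thermal motion included. For this kind of energy the step has a barrier of 20.2 kcal/mol above the separated molecules, in enthalpy at ωB97M-V/def2-TZVP//B3LYP-D3(BJ)/def2-SVP in the gas phase. As a shift, the barrier, counted from the separated molecules, moves by 0.7 kcal/mol when enthalpy takes the place of electronic energy at B3LYP-D3(BJ)/def2-SVP in the gas phase: the two values count as about the same.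

Free energy is the next kind, and the harmonic form comes first, with a barrier of 33.2 kcal/mol above the separated molecules, in free energy (harmonic, 1 atm) at ωB97M-V/def2-TZVP//B3LYP-D3(BJ)/def2-SVP in the gas phase. The barrier, counted from the separated molecules, rises by 13.7 kcal/mol when free energy (harmonic, 1 atm) takes the place of electronic energy at B3LYP-D3(BJ)/def2-SVP in the gas phase.

The treatment of the low modes is the next choice, and it leads to a barrier of 33.0 kcal/mol above the separated molecules, in free energy (low modes after Grimme, 1 atm) at ωB97M-V/def2-TZVP//B3LYP-D3(BJ)/def2-SVP in the gas phase.

The standard state is the last choice. The harmonic treatment then comes to a barrier of 31.3 kcal/mol above the separated molecules, in free energy (harmonic, 1 M) at ωB97M-V/def2-TZVP//B3LYP-D3(BJ)/def2-SVP in the gas phase. The treatment of low modes, on the same standard state, comes to a barrier of 31.1 kcal/mol above the separated molecules, in free energy (low modes after Grimme, 1 M) at ωB97M-V/def2-TZVP//B3LYP-D3(BJ)/def2-SVP in the gas phase.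

Where does the step lead?

The geometry level has a reaction energy that comes to -47.1 kcal/mol between the minima at the two ends of the path, in electronic energy at B3LYP-D3(BJ)/def2-SVP in the gas phase.

The step has a reaction energy that comes to -51.2 kcal/mol between the minima at the two ends of the path, in electronic energy at ωB97M-V/def2-TZVP//B3LYP-D3(BJ)/def2-SVP in the gas phase.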